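`COC(=O)C[N+:9](=[CH2:6])[O-:2].CO[CH:5]=[CH2:3]>>COC(=O)C[N:9]1[CH2:6][C@H:5](OC)[CH2:3][O:2]1`

`c1ccc([N+:9](=[CH2:6])[O-:2])cc1.CO[CH:5]=[CH2:3]>>CO[C@H:5]1[CH2:6][N:9](c2ccccc2)[O:2][CH2:3]1`

As drawn, from left to right, either reaction is a 1,3-dipolar cycloaddition of a nitrone to an alkene.

Both the (methoxycarbonyl)methyl member and the phenyl member keep the same alkene, methyl vinyl ether, and the same reacting core. Each nitrone carries a methylene end, C6, doubly bonded to a formally positive N9, and N9 holds the formally negative O2. The alkene has C5, which bears the methoxy group, doubly bonded to the terminal carbon C3. In each reaction C6-C5 and O2-C3 form as new bonds, and no bond breaks as drawn. C6-N9 drops to a single bond, and C5-C3 drops to a single bond. The one group changed is the substituent on N9: a methylene carrying a methyl ester in the (methoxycarbonyl)methyl member, a phenyl ring joined directly through one of its carbons in the phenyl member. It sits on N9, an atom that forms no new bond and is bonded to C6 and O2, the two atoms of the nitrone that do. Each product is an isoxazolidine, a saturated ring of five atoms running N9, C6, C5, C3, O2, with the methoxy group on C5 and the changed group still on N9, now a neutral nitrogen.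

For either member a barrier is the height above the separated molecules; the barriers are told in electronic energy, all of them at B3LYP-D3(BJ)/def2-SVP; the energies in both media rest on the geometries optimised in the gas phase; no lower barrier is named where the two lie within 1.0 kcal/mol. The (methoxycarbonyl)methyl member comes to a barrier of 10.1 kcal/mol in the gas phase, the phenyl member to one of 9.8 kcal/mol; the gap, 0.3 kcal/mol, is too close to call. The (methoxycarbonyl)methyl member's barrier stands at 12.5 kcal/mol and the phenyl member's at 11.2 kcal/mol in a conductor-like polarizable continuum model of toluene; between the two lies a gap of 1.3 kcal/mol, the phenyl member being the lower. The barriers move by +2.4 kcal/mol for the (methoxycarbonyl)methyl member and by +1.4 kcal/mol for the phenyl member between the gas phase and the conductor-like model of toluene; with its sign, as the phenyl member's barrier less the (methoxycarbonyl)methyl member's, the gap reads -0.3 kcal/mol and then -1.3 kcal/mol: a move of 1.0 kcal/mol. Across 161 counted pairs of 208 reactions in this class, barriers move by 1.5 kcal/mol in the median, gaps by 0.2 kcal/mol, each taken without its sign; in eight of ten pairs the gap moves by 0.5 kcal/mol at most; among the 97 pairs with a called gap in the gas phase the order is the same in the conductor-like model of toluene for 87, the other way round for none and too close to call for 10; this pair is one of those counted. As for a further pair of this class, carry the gap over from the gas phase to the conductor-like model of toluene unchanged and allow 0.5 kcal/mol, which covers eight cases of ten; against a gap's 0.2 kcal/mol, a barrier's own median move is 1.5 kcal/mol: twice as much or more; these numbers leave aside how near the continuum model comes to the truth. With 1.0 kcal/mol, the move of this pair's gap lies beyond the 0.5 kcal/mol that eight of ten keep; and an order that cannot be called in the gas phase is called in the conductor-like model of toluene: the lower barrier is the phenyl member's.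

How often such an estimate holds was counted on some computed cases of the class; for further cases it may hold less often.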